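The question: for `CC(C)(C)O[C@@:10](Oc1ccccc1)([NH2+:4]CCNc1cc(N2Cc3c(CCC2)cc(F)cc3)nc2ccc(cc12)C)[O-:8].c1ccc[nH:6][c:5]1=[O:1]>>c1cc(F)cc2c1CN(CCC2)c1nc2c(cc(C)cc2)c(c1)NCC[NH:4][C@:10](OC(C)(C)C)([OH:8])Oc1ccccc1.c1[n:6][c:5](ccc1)[OH:1]`, what is the barrier, and how long are N4-H4 and N6-H6 at the saddle point?

The forecaster could see the structures, the bonds that change, the level and the medium, and it could see no number of the calculation. The step is a proton relay by way of 2-pyridone that turns a zwitterionic tetrahedral adduct into the neutral form. In the substrate N4 bears two hydrogens, H4 among them, and a formal positive charge. Its neighbour C10 bears O8 with a formal negative charge, a phenoxy group and a tert-butoxy group. In the pyridone H6 is bonded to the ring nitrogen N6, and O1 is double bonded to C5. Across the step O8-H6 forms, H4-O1 forms, N4-H4 breaks and N6-H6 breaks. In the products N4 and O8 carry no formal charge, O8 bears the former H6, and O1 bears the former H4.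

The forecaster reasoned that charge separation across a single carbon-nitrogen bond would be very costly in the gas phase. It reasoned that the alkoxide on C10 would be an extremely strong base and the ammonium next to it a strong acid. The forecaster expected the neutralising of this pair to be strongly downhill even after paying for the hydroxypyridine tautomer, which it mistook for the less favourable one; in the gas phase the free hydroxypyridine is slightly more stable than the pyridone. The forecaster judged that the barrier would be mostly the cost of organising the two protons and of moving through a pyridonate-like, ion-paired region. The forecaster expected the two transfers to be asynchronous. It reasoned that the alkoxide would be the driving force, so H6 should stand at or past the middle between N6 and O8 in the transition state. H4 should stay behind H6 but be clearly activated, since the negative charge developing on O1 would pull on it.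

The origin of coordinates and energies is the neural network potential OrbMol v2. Barriers count from the reactant-side minimum, in gas-phase electronic energy; at the reactant end the molecules form a single complex. For the step as a whole the computation returns a reaction energy that comes to -3.3 kcal/mol between the two end minima, with the products still together as one complex. The step faces a barrier that comes to 5.1 kcal/mol; the blind forecast of 3.0 kcal/mol for the barrier lay 2.1 kcal/mol too low. The barrier starts from one conformer and arrangement of the partners, and a lower one may exist.

The geometry comes next, and the two bonds that form open it. O8-H6 in the transition state, 1.38 Å, is longer than H4-O1, 1.17 Å. On the product side the two stand as O8-H6 at 1.00 Å in the path's last minimum and H4-O1 at 0.99 Å at the product end. The Wiberg bond orders were taken from GFN2-xTB. On that scale the forming bonds carry an O8-H6 bond order of 0.26 at the transition state and an H4-O1 bond order of 0.49. The bonds that break carry an N4-H4 bond order of 0.38 and an N6-H6 bond order of 0.62. Two carbon-oxygen bonds belong here as well, with a C10-O8 bond order of 1.19 and an O1-C5 bond order of 1.31.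

Two lengths are left, both on the bonds that break. The substrate has N4-H4 measuring 1.05 Å at the reactant end. Against that stands N4-H4 at 1.34 Å at the transition state; the guess of 1.13 Å for N4-H4 lay 0.21 Å too short. The pyridone has N6-H6 at 1.04 Å at the path's start, and the calculation sets beside it N6-H6 at 1.14 Å in the transition structure. The guess of 1.30 Å for N6-H6 lay 0.16 Å too long. The guess that H6 would lead did not hold: H4 is ahead, and H6 is still short of the middle. The potential was built to copy ωB97M-V with def2-TZVPD. To match DFT on like steps, the energy of the saddle point was lowered by three tenths of a kcal/mol. Zero-point energy is not part of the electronic energies, and a hydrogen moves in this step.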